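The forecaster thought first of how little help the structures would offer, and it judged neither reacting partner to be activated. The step, as drawn from left to right, runs `OC[C:4](CCC/[CH:5]=[CH:7]/[CH:9]=[CH2:6])=[CH2:2]>>OC[C@@:4]12CCC[C@@H:5]1[CH:7]=[CH:9][CH2:6][CH2:2]2`.

As drawn, from left to right, this step is an intramolecular Diels-Alder reaction.

What do the structures themselves say? The open chain carries a conjugated diene made of C5, C7, C9 and C6, and a terminal alkene made of C4 and C2. Three methylene groups link C4 to C5, and C4 also bears the hydroxymethyl group. Two new bonds form, C6-C2 and C5-C4. The product holds a five-membered ring and a six-membered ring that share C4 and C5. Inside the six-membered ring, C9-C7 rises to a double bond, while C6-C9, C7-C5 and C2-C4 each drop to a single bond. The transition state studied here is the cis one.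

How high should the barrier be? The forecaster reasoned that the hydroxymethyl group would be only a weak donor and that the diene would bring no substituent of any use. It expected no strong polarization to lower the climb. The forecaster reasoned that the intramolecular link would be the main advantage of the reaction. It also thought that the three methylene groups would cost energy, since they would have to bend while the diene stayed roughly planar. The forecaster concluded that the barrier would be that of an unactivated thermal reaction, with an added charge for closing the fused rings.

What lengths should the two forming bonds have? The forecaster reasoned that C4 would become a quaternary centre, and that the approach there would be hindered. It expected the tether to act on the same bond, which should leave C5-C4 the longer of the two. C6-C2 was thought to be the shorter one, since it would join two unencumbered terminal carbons.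

Where on the path should the transition state stand? The forecaster expected a central transition state for a step that it judged poorly polarized and only moderately exergonic.

Now to the calculation, and to its terms. For all that comes, the level is ωB97M-V/def2-TZVP//B3LYP-D3(BJ)/def2-SVP in the gas phase, the energies are given in free energy (low modes after Grimme, 1 M) and a barrier is counted from the reactant at its lowest located minimum, unless something else is named.

How high is the climb? The calculation gives the step a barrier of 31.6 kcal/mol at ωB97M-V/def2-TZVP//B3LYP-D3(BJ)/def2-SVP in the gas phase, in free energy (low modes after Grimme, 1 M), above the reactant at its lowest located minimum. The blind forecast of 29.0 kcal/mol for the barrier in free energy (low modes after Grimme, 1 M) above the reactant at its lowest located minimum at ωB97M-V/def2-TZVP//B3LYP-D3(BJ)/def2-SVP in the gas phase turned out 2.6 kcal/mol too low. The whole step carries a -31.2 kcal/mol reaction energy at ωB97M-V/def2-TZVP//B3LYP-D3(BJ)/def2-SVP in the gas phase, in free energy (low modes after Grimme, 1 M), between the reactant and the product, each at its lowest located minimum.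

What do the forming bonds measure at the saddle point? The optimised structure has C6-C2 measuring 2.16 Å at the transition state. The forecast of 2.15 Å for C6-C2 turned out 0.01 Å too short, which counts as a hit. The other new bond appears as C5-C4 measuring 2.34 Å. The forecast of 2.30 Å for C5-C4 turned out 0.04 Å too short, which counts as a hit. For scale, the finished rings have C6-C2 measuring 1.53 Å at the product end of the path and C5-C4 measuring 1.56 Å.

Does anything interrupt the way from the open chain to the rings? The path has a single stage.

What does the bonding look like at the saddle point? Charges are IAO charges and bond orders are Wiberg bond orders in the IAO basis, at B3LYP-D3(BJ)/def2-SVP. The new bonds stand with C6-C2 with a bond order of 0.42 at the transition state and C5-C4 with a bond order of 0.30. Along the four carbons of the diene, the calculation has C7-C5 with a bond order of 1.50, C9-C7 with a bond order of 1.38 and C6-C9 with a bond order of 1.47. The alkene partner shows C2-C4 with a bond order of 1.48.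

Where, then, does the saddle point lie on the path? The two forming bonds share a synchronicity of 0.86 at the transition state. C6-C2 has covered 41% of the way to its product bond order at the transition state. Beside it, C5-C4 has covered 31% of the way to its product bond order. On average the two forming bonds stand at 36% of their change in bond order. The blind forecast that the transition state would be central does not hold: this is an early transition state.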